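Before any energy is trusted, the bookkeeping has to be clear: which bonds are made and which are given up? Reading `CC(C)C[C:4]([S:7][CH2:9][CH:8]=[CH2:5])=[CH2:3]>>CC(C)C[C:4](=[S:7])[CH2:3][CH2:5][CH:8]=[CH2:9]`, C3-C5 forms and S7-C9 breaks. Around them the drawn structures shift their double bonds. C4-S7 rises to a double bond and so does C9-C8. C3-C4 drops to a single bond and C8-C5 drops to a single bond as well. The reactant `[CH2:5]=[CH:8][CH2:9][S:7][C:4](=[CH2:3])CC(C)C` carries sulfur between a vinylic carbon and an allylic methylene; the product `[CH2:9]=[CH:8][CH2:5][CH2:3][C:4](=[S:7])CC(C)C` carries a thiocarbonyl group and a terminal alkene at the end of a chain. The isobutyl group on C4 is the same on both sides.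

What shape do the reacting atoms take at the saddle point? There they form a ring of six atoms, C3, C4, S7, C9, C8 and C5, in a boat arrangement. The saddle point and the minima on both sides were optimised at B3LYP-D3(BJ)/def2-SVP, and every other level named below is a single point on those structures.

How high is the barrier, and from where is it counted? A convention has to come before any figure: energies are given in electronic energy at B3LYP-D3(BJ)/def2-SVP in the gas phase, unless something else is named, and a barrier is counted from the reactant at its lowest located minimum. With that fixed, the step has a barrier in electronic energy above the reactant at its lowest located minimum at B3LYP-D3(BJ)/def2-SVP in the gas phase that comes to 23.8 kcal/mol. Which side of the reaction lies where? The same calculation yields a reaction energy of -5.7 kcal/mol in electronic energy between the separate, relaxed molecules of the two sides at B3LYP-D3(BJ)/def2-SVP in the gas phase.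

A sceptic now asks how much of this figure belongs to the molecule and how much to the level. What comes out with the same basis set and another functional? This single point returns a barrier in electronic energy above the reactant at its lowest located minimum at PBE0-D3(BJ)/def2-SVP//B3LYP-D3(BJ)/def2-SVP in the gas phase that comes to 25.9 kcal/mol. As for the shift, set against B3LYP-D3(BJ)/def2-SVP, PBE0-D3(BJ)/def2-SVP//B3LYP-D3(BJ)/def2-SVP raises the barrier, counted from the reactant at its lowest located minimum, by 2.1 kcal/mol, both in electronic energy in the gas phase. Its companion is a reaction energy of -6.4 kcal/mol in electronic energy between the separate, relaxed molecules of the two sides at PBE0-D3(BJ)/def2-SVP//B3LYP-D3(BJ)/def2-SVP in the gas phase.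

What does the next level say? Here the step shows a barrier in electronic energy above the reactant at its lowest located minimum at M06-2X/def2-TZVP//B3LYP-D3(BJ)/def2-SVP in the gas phase that comes to 30.4 kcal/mol. On the shift, set against B3LYP-D3(BJ)/def2-SVP, M06-2X/def2-TZVP//B3LYP-D3(BJ)/def2-SVP raises the barrier, counted from the reactant at its lowest located minimum, by 6.6 kcal/mol, both in electronic energy in the gas phase. Between the two sides this single point has a reaction energy of -2.9 kcal/mol in electronic energy between the separate, relaxed molecules of the two sides at M06-2X/def2-TZVP//B3LYP-D3(BJ)/def2-SVP in the gas phase.

One level remains to be asked. It assigns the step a barrier in electronic energy above the reactant at its lowest located minimum at ωB97X-D/6-311+G(d,p)//B3LYP-D3(BJ)/def2-SVP in the gas phase that comes to 30.5 kcal/mol. Beside it stands a reaction energy of -6.0 kcal/mol in electronic energy between the separate, relaxed molecules of the two sides at ωB97X-D/6-311+G(d,p)//B3LYP-D3(BJ)/def2-SVP in the gas phase. For the last shift, set against B3LYP-D3(BJ)/def2-SVP, ωB97X-D/6-311+G(d,p)//B3LYP-D3(BJ)/def2-SVP raises the barrier, counted from the reactant at its lowest located minimum, by 6.7 kcal/mol, both in electronic energy in the gas phase.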